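The labels of `C[C@:2]12[C@@H](C3CC3)[C@H]([N+](=O)[O-])[C@H:5]([N:7]=[N:8]1)[N:6]=[N:4]2>>C[C:2]1=[N:8][N:7]=[CH:5][C@@H]([N+](=O)[O-])[C@@H]1C1CC1.[N:6]#[N:4]` name the bonds to be made and broken: C2-N4 and N6-C5 break, and the drawing shows no bond forming between atoms that were apart. C2 carries the methyl group and C5 a hydrogen. The two carbons are bridged three ways: through N4 and N6, through N8 and N7, and through the two ring carbons that bear the cyclopropyl and nitro groups. N4 and N6 leave as dinitrogen, with N4-N6 rising to a triple bond. C2-N8 rises to a double bond. C5-N7 rises to a double bond as well. N7-N8 drops to a single bond. The ring left behind has six atoms. As drawn, from left to right, this step is a retro-Diels-Alder loss of dinitrogen from the bridged adduct of an azine and an alkene or allene.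

So far the structures have said what changes, and they have said nothing about height. What has to be known is how high the saddle point stands, and how much of that number belongs to the level at which it is taken. The saddle point and the minima on both sides were optimised at B3LYP-D3(BJ)/def2-SVP, and every other level here is a single point on those geometries. Energies are given in electronic energy at B3LYP-D3(BJ)/def2-SVP in the gas phase and a barrier is counted from the reactant at its lowest located minimum, unless something else is named.

The shifts come before the barriers. Two of the other levels share one basis set. What does the move to the first of them do?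

In electronic energy in the gas phase, the change from B3LYP-D3(BJ)/def2-SVP to B3LYP/6-31G(d)//B3LYP-D3(BJ)/def2-SVP moves the barrier, counted from the reactant at its lowest located minimum, by 0.3 kcal/mol: the two values count as about the same. And the second of the pair?

In electronic energy in the gas phase, the change from B3LYP-D3(BJ)/def2-SVP to M06-2X/6-31G(d)//B3LYP-D3(BJ)/def2-SVP raises the barrier, counted from the reactant at its lowest located minimum, by 2.6 kcal/mol. Two further levels share another basis set. What happens at the first of these?

In electronic energy in the gas phase, the change from B3LYP-D3(BJ)/def2-SVP to PBE0-D3(BJ)/def2-TZVP//B3LYP-D3(BJ)/def2-SVP raises the barrier, counted from the reactant at its lowest located minimum, by 2.6 kcal/mol. And at its partner?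

In electronic energy in the gas phase, the change from B3LYP-D3(BJ)/def2-SVP to ωB97M-V/def2-TZVP//B3LYP-D3(BJ)/def2-SVP raises the barrier, counted from the reactant at its lowest located minimum, by 3.0 kcal/mol. One level remains, with a basis set of its own. What does it do?

In electronic energy in the gas phase, the change from B3LYP-D3(BJ)/def2-SVP to ωB97X-D/6-311+G(d,p)//B3LYP-D3(BJ)/def2-SVP raises the barrier, counted from the reactant at its lowest located minimum, by 3.4 kcal/mol.

A shift is still a difference, and a reader who quotes a barrier needs the height itself. Here are the heights, in the same order of levels: on the geometries optimised at B3LYP-D3(BJ)/def2-SVP, the saddle point's and those of the minima on both sides, the barrier in electronic energy above the reactant at its lowest located minimum in the gas phase comes to 8.9 kcal/mol at B3LYP-D3(BJ)/def2-SVP, 8.6 kcal/mol at B3LYP/6-31G(d), 11.5 kcal/mol at M06-2X/6-31G(d), 11.5 kcal/mol at PBE0-D3(BJ)/def2-TZVP, 11.9 kcal/mol at ωB97M-V/def2-TZVP and 12.3 kcal/mol at ωB97X-D/6-311+G(d,p).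

The other end of the path deserves the same questions. How much energy separates the two sides once dinitrogen has gone its own way? The geometry's own level assigns the step a -32.9 kcal/mol reaction energy at B3LYP-D3(BJ)/def2-SVP in the gas phase, in electronic energy, between the separate, relaxed molecules of the two sides. Next comes a -36.6 kcal/mol reaction energy at B3LYP/6-31G(d)//B3LYP-D3(BJ)/def2-SVP in the gas phase, in electronic energy, between the separate, relaxed molecules of the two sides. The pair's other member brings a -33.3 kcal/mol reaction energy at M06-2X/6-31G(d)//B3LYP-D3(BJ)/def2-SVP in the gas phase, in electronic energy, between the separate, relaxed molecules of the two sides. Among the remaining levels, the calculation has a -28.7 kcal/mol reaction energy at PBE0-D3(BJ)/def2-TZVP//B3LYP-D3(BJ)/def2-SVP in the gas phase, in electronic energy, between the separate, relaxed molecules of the two sides. Its partner brings a -36.6 kcal/mol reaction energy at ωB97M-V/def2-TZVP//B3LYP-D3(BJ)/def2-SVP in the gas phase, in electronic energy, between the separate, relaxed molecules of the two sides. The last level assigns the step a -35.5 kcal/mol reaction energy at ωB97X-D/6-311+G(d,p)//B3LYP-D3(BJ)/def2-SVP in the gas phase, in electronic energy, between the separate, relaxed molecules of the two sides.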